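`O=[N+]([O-])/[CH:1]=[CH:3]/[CH:8]=[CH2:5].O=C1NC(=O)[CH:7]=[CH:9]1`

The nitro group sits on C1, one end of the open chain of C1, C3, C8 and C5, and the other end, C5, is a bare methylene end. In the partner, C7 and C9 are neighbours in a five-membered imide ring, and each is bonded to a carbonyl carbon of that ring. The step is written `O=[N+]([O-])/[CH:1]=[CH:3]/[CH:8]=[CH2:5].O=C1NC(=O)[CH:7]=[CH:9]1>>O=C1NC(=O)[C@H:7]2[C@@H:1]([N+](=O)[O-])[CH:3]=[CH:8][CH2:5][C@@H:9]12`. The step drawn here, read from left to right, is a Diels-Alder reaction. C5-C9 and C1-C7 form, so a six-membered ring closes. C3-C8 rises to a double bond, while C5-C8, C3-C1 and C9-C7 each drop to a single bond.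

The forecaster reasoned that the nitro group and the two imide carbonyls made both partners electron-poor. That mismatch should raise the barrier above that of an unsubstituted diene with maleimide. The diene should also pay some energy to adopt the s-cis conformation. For the reaction energy, the forecaster expected a strongly exothermic step from the conversion of two pi bonds into two single bonds. It reasoned that the nitro group on the new stereocentre at C1 and the fused bicyclic imide would reduce that exothermicity slightly. Lost conjugation between the nitro group and the diene should cost a little as well.

The setting, unless another is named: electronic energy, ωB97M-V/def2-TZVP//B3LYP-D3(BJ)/def2-SVP, the gas phase, with a barrier measured from the separated molecules. For the climb to the saddle point, the calculation gives a barrier of 14.4 kcal/mol in electronic energy above the separated molecules at ωB97M-V/def2-TZVP//B3LYP-D3(BJ)/def2-SVP in the gas phase. The blind forecast of 19.0 kcal/mol for the barrier in electronic energy above the separated molecules at ωB97M-V/def2-TZVP//B3LYP-D3(BJ)/def2-SVP in the gas phase turned out 4.6 kcal/mol too high.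

A second starting point lies in the complex of the two partners, and from there the same saddle point stands at a barrier of 15.8 kcal/mol in electronic energy above the complex of the two partners at ωB97M-V/def2-TZVP//B3LYP-D3(BJ)/def2-SVP in the gas phase. Counted from the complex of the two partners the barrier in electronic energy at B3LYP-D3(BJ)/def2-SVP in the gas phase is 3.7 kcal/mol higher than counted from the separated molecules. One caution: in a basis of this size each partner borrows the other's basis functions once the two are close, which lowers the complex and the transition state by a few kcal/mol against the separated molecules (basis-set superposition).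

The level of theory is the next thing to vary, on unchanged geometries. The barrier in electronic energy above the separated molecules in the gas phase, always with the saddle point and the minima on both sides as optimised at B3LYP-D3(BJ)/def2-SVP, comes to 7.3 kcal/mol at B3LYP-D3(BJ)/def2-SVP, 9.8 kcal/mol at M06-2X/6-31G(d), 11.5 kcal/mol at ωB97X-D/def2-SVP and 14.4 kcal/mol at ωB97M-V/def2-TZVP. With B3LYP-D3(BJ)/def2-SVP as the reference, M06-2X/6-31G(d)//B3LYP-D3(BJ)/def2-SVP gives a barrier, counted from the separated molecules, that is 2.5 kcal/mol higher, in electronic energy in the gas phase. Likewise, with B3LYP-D3(BJ)/def2-SVP as the reference, ωB97X-D/def2-SVP//B3LYP-D3(BJ)/def2-SVP gives a barrier, counted from the separated molecules, that is 4.2 kcal/mol higher, in electronic energy in the gas phase.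

What remains is where the step leads, the closed ring of `O=C1NC(=O)[C@@H]2CC=C[C@H]([N+](=O)[O-])[C@H]12`. The step comes with a reaction energy of -45.3 kcal/mol in electronic energy between the minima at the two ends of the path at ωB97M-V/def2-TZVP//B3LYP-D3(BJ)/def2-SVP in the gas phase. It also carries a reaction energy of -41.7 kcal/mol in electronic energy between the minima at the two ends of the path at B3LYP-D3(BJ)/def2-SVP in the gas phase. Beside these stands a reaction energy of -48.7 kcal/mol in electronic energy between the separate, relaxed molecules of the two sides at ωB97M-V/def2-TZVP//B3LYP-D3(BJ)/def2-SVP in the gas phase. The blind forecast of -32.0 kcal/mol for the reaction energy in electronic energy between the separate, relaxed molecules of the two sides at ωB97M-V/def2-TZVP//B3LYP-D3(BJ)/def2-SVP in the gas phase turned out 16.7 kcal/mol too high.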